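Student: When a paper quotes a barrier for a step like this one, how far does that number move if the level of theory is changed?

Tutor: Let us begin with the molecule itself, `C[C@@H:2]([CH:3]=O)[C:1](N)=[O:6]`. C2 is the central carbon: it carries a methyl group, one hydrogen, the aldehyde carbon C3 and the amide carbon C1. C1 in turn holds an amino group and the carbonyl oxygen O6. In the product, `C/[CH:2]=[C:1](/N)[O:6][CH:3]=O`, the formyl group has left C2 and sits on O6. Reading one drawing against the other, C3-O6 forms and C2-C3 breaks. C2-C1 rises to a double bond, and C1-O6 drops to a single bond. The formyl carbon therefore travels from carbon to oxygen across the amide carbon, and at the saddle point the reacting atoms C2, C1, O6 and C3 form a ring of four atoms.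

The saddle point and the minima on both sides of it were optimised at B3LYP-D3(BJ)/def2-SVP, and every other level is a single point on those same structures. Two things are open. How high is the climb from the amide to this saddle point? And how many kilocalories per mole separate the answers of the four levels?

A convention comes before any number: energies are given in electronic energy at B3LYP-D3(BJ)/def2-SVP in the gas phase, unless something else is named, and a barrier is counted from the minimum at the reactant end of the path. For the climb, keeping the structures of the saddle point and of the minima on both sides as B3LYP-D3(BJ)/def2-SVP gave them, the barrier in electronic energy above the minimum at the reactant end of the path in the gas phase is 47.6 kcal/mol at B3LYP-D3(BJ)/def2-SVP, 47.4 kcal/mol at B3LYP/def2-SVP, 49.0 kcal/mol at M06-2X/def2-TZVP and 49.2 kcal/mol at ωB97M-V/def2-TZVP.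

Now take the levels one after another, starting with the one that keeps the basis set of the geometry. There, in electronic energy in the gas phase, the change from B3LYP-D3(BJ)/def2-SVP to B3LYP/def2-SVP//B3LYP-D3(BJ)/def2-SVP moves the barrier, counted from the minimum at the reactant end of the path, by 0.2 kcal/mol, which counts as about the same. Next come the two levels with the other basis set. For one of them, in electronic energy in the gas phase, the change from B3LYP-D3(BJ)/def2-SVP to M06-2X/def2-TZVP//B3LYP-D3(BJ)/def2-SVP raises the barrier, counted from the minimum at the reactant end of the path, by 1.4 kcal/mol. For the other, in electronic energy in the gas phase, the change from B3LYP-D3(BJ)/def2-SVP to ωB97M-V/def2-TZVP//B3LYP-D3(BJ)/def2-SVP raises the barrier, counted from the minimum at the reactant end of the path, by 1.6 kcal/mol.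

What about the energy of the formate product relative to the amide? At the geometry's own level the calculation gives a reaction energy in electronic energy between the minima at the two ends of the path at B3LYP-D3(BJ)/def2-SVP in the gas phase that comes to 18.2 kcal/mol. The same functional and basis set with the correction left out gives a reaction energy in electronic energy between the minima at the two ends of the path at B3LYP/def2-SVP//B3LYP-D3(BJ)/def2-SVP in the gas phase that comes to 17.6 kcal/mol. Then the calculation gives a reaction energy in electronic energy between the minima at the two ends of the path at M06-2X/def2-TZVP//B3LYP-D3(BJ)/def2-SVP in the gas phase that comes to 16.4 kcal/mol. The remaining level gives a reaction energy in electronic energy between the minima at the two ends of the path at ωB97M-V/def2-TZVP//B3LYP-D3(BJ)/def2-SVP in the gas phase that comes to 18.6 kcal/mol.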